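`CN(C)C(=O)[C@@H:8](C)[CH2:7][O:6][C:5](C)=[O:2]`

C8 carries a methyl group, a dimethylamide group and the hydrogen H8. Its neighbour C7 is a methylene carbon joined to O6, the alkoxy oxygen of an ester group. C5 is the carbonyl carbon of that ester group, with O2 as its carbonyl oxygen and a methyl group on its other side. The step as drawn is `CN(C)C(=O)[C@@H:8](C)[CH2:7][O:6][C:5](C)=[O:2]>>C[C:5]([OH:2])=[O:6].CN(C)C(=O)[C:8](C)=[CH2:7]`. The step drawn here, read from left to right, is an ester pyrolysis (syn elimination of an acid from a carboxylic or carbonic ester).

Which bonds have to change? H8-O2 forms, and H8-C8 and C7-O6 break. C8-C7 rises to a double bond, O6-C5 rises to a double bond, and C5-O2 drops to a single bond. The products are `C[C:5](=[O:6])[OH:2]` and `[CH2:7]=[C:8](C)C(=O)N(C)C`, and C8 keeps its methyl and dimethylamide groups. H8, O2, C5, O6, C7 and C8 are the reacting atoms, and they form a ring of six atoms at the transition state.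

What should the structures lead one to expect? The forecaster reasoned that the step should pass through a single cyclic transition state with no intermediate, so the path would run in one stage. The forecaster expected the amide to help the loss of H8. It expected the new double bond to be conjugated with the amide carbonyl, and that should bring the barrier somewhat below that of a plain ester. The forecaster reasoned that the transfer of H8 to O2 would lead, so H8-O2 would change before C7-O6. The forecaster judged that the cyclic transition state would be central.

Energies are given in electronic energy at B3LYP-D3(BJ)/def2-SVP in the gas phase, unless something else is named, and a barrier is counted from the minimum at the reactant end of the path. The bond orders are of Wiberg's kind, in the IAO basis and the charges are IAO charges. Where do H8-O2, H8-C8 and C7-O6 stand at the opening of the stretch? At 3% of the stretch of the path in which the bonds change the electronic energy at B3LYP-D3(BJ)/def2-SVP in the gas phase is 17.2 kcal/mol above the minimum at the reactant end of the path, with H8-O2 at 1.82 Å (bond order 0.05), H8-C8 at 1.09 Å (0.85), C7-O6 at 1.46 Å (0.90).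

Where does the transition state lie? The transition state comes at 66% of the stretch of the path in which the bonds change. The blind forecast that the transition state would be central holds: judged by how far the bond changes have come at the transition state, 53% on average (under 40% early, over 60% late), the transition state is central; the per cent of the stretch says where it lies on the way, which is another measure.

Do H8-O2, H8-C8 and C7-O6 change together or one after the other? H8-O2 is half changed at 67% of the stretch of the path in which the bonds change, H8-C8 is half changed at 65% of that stretch and C7-O6 is half changed at 64% of that stretch. C7-O6 and H8-C8 are about equally far along at the transition state. For the sequence, the blind forecast that H8-O2 would change before C7-O6 along the path stays open: the calculation does not settle it. The forecast that the path would run in one stage holds: the path has a single stage.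

How high does the path reach? The calculation gives a barrier of 52.4 kcal/mol in electronic energy above the minimum at the reactant end of the path at ωB97M-V/def2-TZVP//B3LYP-D3(BJ)/def2-SVP in the gas phase. Next to it stands a barrier of 48.1 kcal/mol in electronic energy above the minimum at the reactant end of the path at B3LYP-D3(BJ)/def2-SVP in the gas phase. The blind forecast of 42.0 kcal/mol for the barrier in electronic energy above the minimum at the reactant end of the path at B3LYP-D3(BJ)/def2-SVP in the gas phase came out 6.1 kcal/mol too low.

The next look goes to H8-O2, H8-C8 and C7-O6 on the product side of the transition state. At 75% of the stretch of the path in which the bonds change the electronic energy at B3LYP-D3(BJ)/def2-SVP in the gas phase is 41.2 kcal/mol above the minimum at the reactant end of the path, with H8-O2 at 1.02 Å (bond order 0.67), H8-C8 at 1.63 Å (0.15), C7-O6 at 2.03 Å (0.20). At 75% of that stretch the path is not yet at its end: the energy there lies 28.8 kcal/mol above the minimum at the product end of the path. The step has a reaction energy in electronic energy between the minima at the two ends of the path at B3LYP-D3(BJ)/def2-SVP in the gas phase that comes to 12.4 kcal/mol.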